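The bonds to be made and broken carry their atom labels in the reaction `CC[C@@:4]1(c2cc(F)cc(F)c2)[CH2:2][C:8](=O)[O:3]1>>CC[C:4](c1cc(F)cc(F)c1)=[O:3].O=[C:8]=[CH2:2]`. The step drawn here, read from left to right, is a [2+2] cycloreversion of a beta-lactone to a ketene and a carbonyl compound. The reactant `CC[C@@:4]1(c2cc(F)cc(F)c2)[CH2:2][C:8](=O)[O:3]1` holds a four-membered ring: C4 is joined to C2, C2 to C8, C8 to O3, and O3 back to C4, all by single bonds as drawn. C2 is a methylene carbon with two hydrogens. C8 is the carbonyl carbon of the lactone and bears an exocyclic oxygen through a double bond. O3 is the ring oxygen, the ester oxygen that links C8 to C4. C4 is a quaternary carbon and the one stereocentre of the reactant: beyond C2 and O3, it bears an ethyl group and a phenyl ring with fluorine at both meta positions. Neither substituent holds a reacting atom, and both stay on C4 in the product.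

Two bonds of the ring break, and they share no atom: C2-C4 breaks and O3-C8 breaks. The other two ring bonds stay in place and change their order: C2-C8 rises to a double bond, and C4-O3 rises to a double bond. No pair of atoms that is unbonded in the reactant becomes bonded, and no hydrogen changes its carbon. One molecule gives two. In the ketone `CC[C:4](=[O:3])c1cc(F)cc(F)c1`, C4 is a carbonyl carbon with O3 as its oxygen, and it is a stereocentre no longer. In the ketene `[CH2:2]=[C:8]=O`, C2 is a methylene end and C8 bears two double bonds, one to C2 and one to its oxygen. Both barriers count from the reactant at its lowest located minimum, at B3LYP-D3(BJ)/def2-SVP, with geometries and harmonic frequencies of that level, as an ideal gas at 298.15 K and 1 atm; in this class one molecule passes through the saddle point. From electronic to Gibbs free energy a barrier adds three changes: zero-point energy, thermal enthalpy, and entropy times minus the temperature. In electronic energy 49.1 kcal/mol, in free energy 46.0 kcal/mol: this reaction's correction comes to -3.1 kcal/mol. By itself the entropy term is -0.7 kcal/mol: on one molecule's way to the saddle point, translation and nearly all rotation stay as they were. Over 166 counted reactions of the class: a median of -3.4 kcal/mol, -4.2 kcal/mol to -2.7 kcal/mol for four in five; here it lies inside that range. For a further reaction of the class: its electronic barrier less 3.4 kcal/mol, margin 0.8 kcal/mol: enough in at least four of five counted reactions. 49.1 kcal/mol less 3.4 kcal/mol leaves 45.7 kcal/mol; computed: 46.0 kcal/mol; the gap, 0.3 kcal/mol, lies inside the margin.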